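Two bonds have to be made in `[CH:2]#[N+:9][CH2-:5].COC[C:3]#[CH:6]>>COC[C:3]1=[CH:6][CH:2]=[N:9][CH2:5]1`: C2-C6 and C5-C3. No bond is drawn as broken: the two molecules join, and every atom of both stays in the product.

Which atoms meet? C2 is the terminal carbon of the ylide, triple-bonded to the positively charged N9, and C5 is the methylene end that bears the negative charge. In the other molecule, C6 is the terminal carbon with its hydrogen, and C3 carries the methoxymethyl group. C2 joins C6 and C5 joins C3, so a ring of five atoms closes: C3, C6, C2, N9 and C5. In that ring, C6-C3 is drawn as a double bond where the alkyne has a triple bond. The carbon-nitrogen bond at C2 is drawn double where the ylide has a triple bond, and the formal charges on N9 and C5 are gone. The methoxymethyl group stays on C3 as a side chain. As drawn, from left to right, this step is a 1,3-dipolar cycloaddition of a nitrile ylide to an alkyne.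

The saddle point and the minima on both sides were optimised at B3LYP-D3(BJ)/def2-SVP, and every other level named here is a single point on those same structures. Two questions are open. What does going from the geometry's own level to each other level do to the barrier? And how high is the barrier at each of them? What follows is electronic energy at B3LYP-D3(BJ)/def2-SVP in the gas phase, with each barrier counted from the separated molecules, wherever nothing else is named.

The two levels that share one basis set come first. For the first of them, with B3LYP-D3(BJ)/def2-SVP as the reference, B3LYP/6-31G(d)//B3LYP-D3(BJ)/def2-SVP gives a barrier, counted from the separated molecules, that is 3.3 kcal/mol higher, in electronic energy in the gas phase. For the second, with B3LYP-D3(BJ)/def2-SVP as the reference, M06-2X/6-31G(d)//B3LYP-D3(BJ)/def2-SVP moves the barrier, counted from the separated molecules, by no more than 0.2 kcal/mol, in electronic energy in the gas phase: the two values count as about the same.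

Two further levels keep the basis set of the geometry's own level, and the next of these has a dispersion term in its name. Here, with B3LYP-D3(BJ)/def2-SVP as the reference, PBE0-D3(BJ)/def2-SVP//B3LYP-D3(BJ)/def2-SVP gives a barrier, counted from the separated molecules, that is 1.1 kcal/mol lower, in electronic energy in the gas phase. The last two levels share one functional and differ in basis set. At the one of them, with B3LYP-D3(BJ)/def2-SVP as the reference, ωB97X-D/def2-SVP//B3LYP-D3(BJ)/def2-SVP gives a barrier, counted from the separated molecules, that is 2.2 kcal/mol higher, in electronic energy in the gas phase. At the other, with B3LYP-D3(BJ)/def2-SVP as the reference, ωB97X-D/def2-TZVP//B3LYP-D3(BJ)/def2-SVP gives a barrier, counted from the separated molecules, that is 3.6 kcal/mol higher, in electronic energy in the gas phase.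

That leaves the barriers themselves, taken in the same order with the geometry's own level at the head. Level after level on the same structures (the saddle point and the minima on both sides, from B3LYP-D3(BJ)/def2-SVP), the barrier in electronic energy above the separated molecules in the gas phase reads 5.4 kcal/mol at B3LYP-D3(BJ)/def2-SVP, 8.7 kcal/mol at B3LYP/6-31G(d), 5.6 kcal/mol at M06-2X/6-31G(d), 4.3 kcal/mol at PBE0-D3(BJ)/def2-SVP, 7.6 kcal/mol at ωB97X-D/def2-SVP and 9.0 kcal/mol at ωB97X-D/def2-TZVP.

What of the two ends of the step, the separate ylide and alkyne on the left and the five-membered ring on the right? The step carries a reaction energy of -94.3 kcal/mol at B3LYP-D3(BJ)/def2-SVP in the gas phase, in electronic energy, between the separate, relaxed molecules of the two sides. In the same order of levels, there is a reaction energy of -92.6 kcal/mol at B3LYP/6-31G(d)//B3LYP-D3(BJ)/def2-SVP in the gas phase, in electronic energy, between the separate, relaxed molecules of the two sides, then a reaction energy of -100.8 kcal/mol at M06-2X/6-31G(d)//B3LYP-D3(BJ)/def2-SVP in the gas phase, in electronic energy, between the separate, relaxed molecules of the two sides. Next come a reaction energy of -105.1 kcal/mol at PBE0-D3(BJ)/def2-SVP//B3LYP-D3(BJ)/def2-SVP in the gas phase, in electronic energy, between the separate, relaxed molecules of the two sides and a reaction energy of -101.9 kcal/mol at ωB97X-D/def2-SVP//B3LYP-D3(BJ)/def2-SVP in the gas phase, in electronic energy, between the separate, relaxed molecules of the two sides. The closing value is a reaction energy of -96.5 kcal/mol at ωB97X-D/def2-TZVP//B3LYP-D3(BJ)/def2-SVP in the gas phase, in electronic energy, between the separate, relaxed molecules of the two sides.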